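Look at the drawing with me and find the groups on the reacting atoms: `[N-:6]=[N+:3]=[O:1].C[C:9]#[C:7]c1cccc(F)c1>>C[c:9]1[o:1][n:3][n:6][c:7]1-c1cccc(F)c1`. As drawn, from left to right, this step is a 1,3-dipolar cycloaddition of nitrous oxide to an alkyne. What sits on the alkyne? C9 carries a methyl group, and C7 carries a phenyl ring with a fluorine meta to the alkyne; C9-C7 is the triple bond between these two carbons. And the other molecule? Nitrous oxide is a chain of three atoms with no substituent: O1 at one end, N6 at the other, N3 in the middle, each joined to its neighbour by a double bond as drawn. N3 bears the formal positive charge and N6 the formal negative one. Which end meets which carbon? The labels tell you: two bonds form, O1-C9 and N6-C7. What is new in the product? A five-membered ring of O1, N3, N6, C7 and C9, where C9 bears O1 and the methyl group, C7 bears N6 and the fluorophenyl ring, and the formal charges are gone. One level throughout, B3LYP-D3(BJ)/def2-SVP, gas phase, geometries and harmonic frequencies included; in this class two molecules meet at the saddle point; each barrier is taken from the separated molecules. The energy that vibrations keep at absolute zero, the zero-point energy, differs between starting point and saddle point: that difference is added to the electronic barrier. For this step the calculation gives 24.8 kcal/mol in electronic energy and 25.5 kcal/mol with zero-point energy: its correction is +0.7 kcal/mol. 119 steps of the class are counted: their median correction is +0.6 kcal/mol, and four of five run from +0.5 kcal/mol to +0.7 kcal/mol; this step's correction lies at the upper end of that range. Add 0.6 kcal/mol to a further step's electronic barrier to estimate its barrier with zero-point energy; of the class's counted steps at least four in five lay within the margin, 0.1 kcal/mol. 24.8 kcal/mol plus 0.6 kcal/mol makes 25.4 kcal/mol; computed: 25.5 kcal/mol; the gap, 0.1 kcal/mol, lies inside the margin.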